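What happens to the bonds in `C=[CH:8][CH:1](N)[CH2:4][CH2:3][NH:7]O>>N[CH:1]=[CH2:4].O[N:7]=[CH2:3].C=[CH2:8]`, and how high is the barrier?

Let us name the bonds that have to be made and broken. C8-H7 forms. N7-H7, C3-C4 and C1-C8 break. C3-N7 rises to a double bond, and C1-C4 rises to a double bond as well.

Take the structures before any number, and read the reactant `C=[CH:8][CH:1](N)[CH2:4][CH2:3][NH:7]O` along its chain. C8 belongs to the carbon-carbon double bond at one end of the chain and is joined to C1. C1 bears the amino group and is joined to C4. C4 is joined to C3, C3 is joined to N7, and N7 bears the hydroxyl group and H7.

Three molecules stand on the right. `N[CH:1]=[CH2:4]` holds C1 and C4, with the amino group on C1. `O[N:7]=[CH2:3]` holds C3 and N7, with the hydroxyl group on N7. `C=[CH2:8]` holds C8, which now bears the former H7. H7 has to pass from N7 to C8, and the chain is cut at C3-C4 and at C1-C8. Counting round from C8 through H7, N7, C3, C4 and C1, the reacting atoms form a ring of six atoms at the transition state.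

Now follow the path from the reactant end. In the calculation, the path runs in one stage. For the numbers to come, what follows is electronic energy at B3LYP-D3(BJ)/def2-SVP in the gas phase wherever nothing else is named, with each barrier counted from the minimum at the reactant end of the path. The charges are IAO charges and the bond orders are of Wiberg's kind, in the IAO basis.

Look at the two bonds of H7, C8-H7 and N7-H7, and at C1-C8 and C3-C4: at 24% of the stretch of the path in which the bonds change the electronic energy at B3LYP-D3(BJ)/def2-SVP in the gas phase is 61.2 kcal/mol above the minimum at the reactant end of the path, with C8-H7 at 1.50 Å (bond order 0.29), N7-H7 at 1.26 Å (0.61), C3-C4 at 1.60 Å (0.93), C1-C8 at 2.08 Å (0.55).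

Where does the transition state lie on this stretch? The transition state lies at 35% of the stretch of the path in which the bonds change.

How high is it? The calculation gives a barrier of 70.1 kcal/mol in electronic energy above the minimum at the reactant end of the path at B3LYP-D3(BJ)/def2-SVP in the gas phase. Right beside it stands a barrier of 81.6 kcal/mol in electronic energy above the minimum at the reactant end of the path at ωB97M-V/def2-TZVP//B3LYP-D3(BJ)/def2-SVP in the gas phase.

How far have the bonds come at that point? Judged by how far the bond changes have come at the transition state, 56% on average (under 40% early, over 60% late), the transition state is central; the per cent of the stretch says where it lies on the way, which is another measure.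

And how do the bonds stand against each other there? At the transition state, C8-H7, N7-H7 and C1-C8 are about equally far along. At the transition state, N7-H7 is further along than C3-C4.

Do the bonds change together or one after the other along the path? Along the path N7-H7 and C8-H7 change together. Along the path C1-C8 changes before C3-C4, and along the path N7-H7 changes before C3-C4.

How far along the stretch do C1-C8 and C3-C4 reach their midpoints? C1-C8 is half changed at 26% of the stretch of the path in which the bonds change, and C3-C4 is half changed at 68% of that stretch.

Turn once more to C3-C4 and C1-C8, and to the two bonds of H7: at 100% of the stretch of the path in which the bonds change the electronic energy at B3LYP-D3(BJ)/def2-SVP in the gas phase is 39.7 kcal/mol above the minimum at the reactant end of the path, with C8-H7 at 1.09 Å (bond order 0.91), N7-H7 at 2.03 Å (0.04), C3-C4 at 2.44 Å (0.11), C1-C8 at 2.87 Å (0.01).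

At 100% of that stretch the path is not yet at its end: the energy there lies 14.8 kcal/mol above the minimum at the product end of the path. The reaction has a reaction energy in electronic energy between the minima at the two ends of the path at B3LYP-D3(BJ)/def2-SVP in the gas phase that comes to 24.9 kcal/mol.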